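`C[C@@:9]1(Oc2ccccc2)[CH2:8][CH:7]=[N:4]1>>C/[C:9](Oc1ccccc1)=[N:4]\[CH:7]=[CH2:8]` is the phenoxy member, and `CC(=O)O[C@:9]1(C)[CH2:8][CH:7]=[N:4]1>>CC(=O)O/[C:9](C)=[N:4]/[CH:7]=[CH2:8]` is the acetoxy member. As drawn, from left to right, either reaction is a four-electron ring opening of a 1-azetine.

The single change between the two structures is the group on C9: the phenoxy member carries a phenoxy group there, the acetoxy member an acetoxy group. Each group is bound to C9 through an oxygen atom, whose other partner is a phenyl ring in the phenoxy member and an acetyl group in the acetoxy member. Each reactant is a four-membered ring of three carbons and one nitrogen. Its atoms run N4, C7, C8, C9 and back to N4: C7 is joined to N4 by the double bond of the ring, C8 is a methylene carbon, and C9 also bears a methyl group beside the varied group. In both members C8-C9 breaks and no new bond forms. C8-C7 rises to a double bond, N4-C9 rises to a double bond, and C7-N4 drops to a single bond. The varied group sits directly on a reacting atom, at one end of the bond that breaks. The product of each member is an open chain: C8 is a terminal methylene, C7 links it to N4, and N4 is double-bonded to C9, which keeps its methyl group and its varied group.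

The numbers compared are electronic energies at B3LYP-D3(BJ)/def2-SVP; each structure is the one optimised in the gas phase, and the solvent model is laid on it by a single point; for either member a barrier is the height above the reactant at its lowest located minimum; a gap is called only where it is larger than 1.0 kcal/mol. The barriers in the gas phase are 25.5 kcal/mol for the phenoxy member and 28.8 kcal/mol for the acetoxy member: the phenoxy member has the lower one, by 3.3 kcal/mol. The phenoxy member comes to a barrier of 26.6 kcal/mol in a conductor-like polarizable continuum model of acetonitrile, the acetoxy member to one of 30.1 kcal/mol; the phenoxy member's is the lower by 3.5 kcal/mol. The phenoxy member's barrier moves by +1.1 kcal/mol from the gas phase to the conductor-like model of acetonitrile, the acetoxy member's by +1.3 kcal/mol: the gap (the acetoxy member's barrier less the phenoxy member's) goes from +3.3 kcal/mol to +3.5 kcal/mol and so moves by 0.2 kcal/mol. Across 399 counted pairs of 336 reactions in this class, the sizes of the moves have these medians: 0.4 kcal/mol for a barrier, 0.4 kcal/mol for a gap; for eight of ten gaps the move is 0.9 kcal/mol or less; where the gap is called in the gas phase, in 266 pairs, the order holds in the conductor-like model of acetonitrile in 248, turns in none and is too close to call in 18; the count holds this pair too. As for a further pair of this class, carry the gap over from the gas phase to the conductor-like model of acetonitrile unchanged and allow 0.9 kcal/mol, which covers eight cases of ten; against a gap's 0.4 kcal/mol, a barrier's own median move is 0.4 kcal/mol: no more; none of these numbers says how accurate the continuum model is. This pair's gap moves by 0.2 kcal/mol, within the 0.9 kcal/mol that eight of ten keep; the order of the two holds, with the phenoxy member the lower in the gas phase as in the conductor-like model of acetonitrile.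

How often such an estimate holds was counted on some computed cases of the class; for further cases it may hold less often.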